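Groups at the reacting atoms first, as drawn in `C[C:9](=O)[N:4](C)/[C:5](C)=[N:2]/c1cccc(F)c1>>C[C:9](=O)[N:2](c1cccc(F)c1)/[C:5](C)=[N:4]/C`: N4 carries a methyl group and an acetyl group, N2 carries a fluorophenyl ring, and C5 between them carries a methyl group. The step drawn here, read from left to right, is a 1,3-shift of an acyl group between the two nitrogens of an amidine.

Reactant, atom by atom. C9 is the carbonyl carbon of the acetyl group: besides N4 it bears one double-bonded oxygen and one methyl group. N4 has three neighbours, all through single bonds: C9, C5 and its methyl carbon. C5 is the central carbon of the amidine, with N4, N2 and a methyl group around it. N2 has two neighbours: C5, through the double bond, and the aryl ring, through a single bond. The fluorine is the one substituent on that ring, and it stands meta to the ring carbon attached to N2. The molecule is neutral, with no formal charges.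

Now the changes. One bond forms and one breaks: C9-N2 forms and C9-N4 breaks, which takes the acetyl group from N4 to N2. In the same step N4-C5 rises to a double bond and C5-N2 drops to a single bond. No atom enters or leaves, and the two structures are isomers. In the product `C/[N:4]=[C:5](\C)[N:2]([C:9](C)=O)c1cccc(F)c1`, N2 bears the acetyl group next to its aryl ring, and N4 bears its methyl group and the new double bond to C5.

Both barriers are electronic energies in the gas phase, counted from the reactant at its lowest located minimum, on geometries from B3LYP-D3(BJ)/def2-SVP. This step's barrier is 30.2 kcal/mol at B3LYP-D3(BJ)/def2-SVP and 31.6 kcal/mol at ωB97M-V/def2-TZVP: it moves by +1.4 kcal/mol. Over 30 steps of the class, computed alike, that change has a median of +1.5 kcal/mol; its middle eight tenths run from +0.6 kcal/mol to +2.7 kcal/mol: this step lies inside that span. What to allow for on a next step of this class computed alike: 1.2 kcal/mol around the barrier at B3LYP-D3(BJ)/def2-SVP with the class's median added, as in eight of ten or more of these steps. For this step too the sum came within the allowance: 31.7 kcal/mol, 0.1 kcal/mol from its barrier at ωB97M-V/def2-TZVP.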